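`CO[C:8]1=[CH:2][C:4](=O)[C@H:1]1OC(C)(C)C>>CO/[C:8]([CH:2]=[C:4]=O)=[CH:1]\OC(C)(C)C`

`CO[C:8]1=[CH:2][C:4](=O)[C@H:1]1CC#N>>CO/[C:8]([CH:2]=[C:4]=O)=[CH:1]\CC#N`

The two reactions drawn here belong to one class: read from left to right, each is an electrocyclic ring opening of a cyclobutenone to a vinylketene.

One group is all that separates the two structures: the substituent on C1, a tert-butoxy group in the tert-butoxy member and a cyanomethyl group in the cyanomethyl member. The tert-butoxy group is attached through its oxygen, the cyanomethyl group through its methylene carbon. Each reactant is a four-membered carbon ring. Around that ring run C1, C4, C2 and C8. C4 is the ketone carbon, C8 bears a methoxy group, a double bond joins C2 and C8, and C1 is the saturated ring carbon, with one hydrogen beside the varied group. The bond changes are the same in both reactions. C4-C1 breaks, which opens the ring. C2-C8 drops to a single bond. C4-C2 rises to a double bond, and C8-C1 rises to a double bond. The varied group stands directly on C1, an atom that loses a bond. Each product is an open chain: C2, C4 and the oxygen on C4 make up the ketene unit, C2 is joined to C8, C8 keeps the methoxy group, and C1 keeps the varied group.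

Both media are asked on one set of geometries, optimised in the gas phase; all barriers here are electronic energies from one level, B3LYP-D3(BJ)/def2-SVP; at 1.0 kcal/mol or less a gap counts as too close to call; either member's barrier starts from the reactant at its lowest located minimum.

The tert-butoxy member comes to a barrier of 20.9 kcal/mol in the gas phase, the cyanomethyl member to one of 23.3 kcal/mol; the tert-butoxy member's is the lower by 2.4 kcal/mol.

The tert-butoxy member's barrier stands at 22.5 kcal/mol and the cyanomethyl member's at 24.9 kcal/mol in a conductor-like polarizable continuum model of acetonitrile; the tert-butoxy member's is the lower by 2.4 kcal/mol.

With the change of medium the tert-butoxy member's barrier moves by +1.6 kcal/mol and the cyanomethyl member's by +1.6 kcal/mol; the gap, the cyanomethyl member's barrier less the tert-butoxy member's, stays at +2.4 kcal/mol: no move, to the tenth.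

Taking the counted pairs of the class together, 350 pairs of 307 reactions, a barrier's move has a median size of 1.4 kcal/mol, a gap's move one of 0.4 kcal/mol, and eight of ten gaps move by no more than 0.7 kcal/mol; of the 237 pairs whose gap is called in the gas phase, the order is kept in the conductor-like model of acetonitrile by 213, turned round by none and too close to call for 24; the count holds this pair too.

As for a further pair of this class, carry the gap over from the gas phase to the conductor-like model of acetonitrile unchanged and allow 0.7 kcal/mol, which covers eight cases of ten; a single barrier is another matter: its median move, 1.4 kcal/mol, is at least twice the gap's, 0.4 kcal/mol; the 0.7 kcal/mol comes from the spread of the gaps' moves and holds nothing of the error of the continuum model.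

With 0.0 kcal/mol, the move of this pair's gap lies within the 0.7 kcal/mol that eight of ten keep; the pair's order holds: the tert-butoxy member has the lower barrier in the gas phase and in the conductor-like model of acetonitrile.

How often such an estimate holds was counted on some computed cases of the class; for further cases it may hold less often.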